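`c1ccc([CH:4]=[N+:2]=[N-:1])cc1.FC(F)[C:9]#[CH:3]>>FC(F)[C:9]1=[CH:3][C@@H:4](c2ccccc2)[N:2]=[N:1]1`

`CN(C)C(=O)[CH:4]=[N+:2]=[N-:1].FC(F)[C:9]#[CH:3]>>CN(C)C(=O)[C@H:4]1[N:2]=[N:1][C:9](C(F)F)=[CH:3]1`

Each of the two reactions drawn here, read from left to right, is a 1,3-dipolar cycloaddition of a diazo compound to an alkyne.

The one change between the two structures is the group on C4: the phenyl member has a phenyl ring there, attached through a ring carbon, and the dimethylcarbamoyl member has a dimethylcarbamoyl group, attached through its carbonyl carbon, which also carries oxygen and a nitrogen with two methyl groups. In each member the diazo compound is a chain of N1, N2 and C4, with a positive formal charge on N2, a negative one on N1, and one hydrogen on C4 beside the group. The partner is a terminal alkyne, common to both members: C3 carries hydrogen and C9 carries a difluoromethyl group. In both reactions C4-C3 forms and N1-C9 forms, so the three-atom chain and the two alkyne carbons close a ring of five atoms. No bond breaks outright: C4-N2 drops to a single bond, and the triple bond C3-C9 becomes a double bond. The changed group sits directly on a reacting atom, C4, one end of a new bond. Each product is a neutral five-membered ring with N1 and N2 adjacent and doubly bonded, C9 doubly bonded to C3, the difluoromethyl group on C9, and C4 as a ring carbon bearing hydrogen and the varied group.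

Every barrier below is an electronic energy at B3LYP-D3(BJ)/def2-SVP; a gap is called only where it is larger than 1.0 kcal/mol; either member's barrier starts from the separated molecules; both media are asked on one set of geometries, optimised in the gas phase.

The barriers in the gas phase are 9.5 kcal/mol for the phenyl member and 11.9 kcal/mol for the dimethylcarbamoyl member; the gap is 2.4 kcal/mol, and the lower barrier is the phenyl member's.

For the phenyl member the barrier in a conductor-like polarizable continuum model of toluene is 10.0 kcal/mol, for the dimethylcarbamoyl member it is 13.2 kcal/mol: the two lie 3.2 kcal/mol apart, and the phenyl member has the lower barrier.

The change from the gas phase to the conductor-like model of toluene moves the phenyl member's barrier by +0.5 kcal/mol and the dimethylcarbamoyl member's by +1.3 kcal/mol; the gap, the dimethylcarbamoyl member's barrier less the phenyl member's, goes from +2.4 kcal/mol to +3.2 kcal/mol: a move of 0.8 kcal/mol.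

Taking the counted pairs of the class together, 326 pairs of 312 reactions, the sizes of the moves have these medians: 0.9 kcal/mol for a barrier, 0.3 kcal/mol for a gap; for eight of ten gaps the move is 0.7 kcal/mol or less; the order that is called in the gas phase, in 225 pairs, stands in the conductor-like model of toluene in 211, is turned round in none and is too close to call in 14; the count holds this pair too.

Where a further pair of the class comes in, carry the gap over from the gas phase to the conductor-like model of toluene unchanged and allow 0.7 kcal/mol, which covers eight cases of ten; a barrier by itself moves by 0.9 kcal/mol in the median, at least twice as far as a gap (0.3 kcal/mol); these numbers are on the change of medium alone, not on how true the continuum model is.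

This pair's own move of the gap, 0.8 kcal/mol, lies beyond the 0.7 kcal/mol of eight in ten; the pair's order holds: the phenyl member has the lower barrier in the gas phase and in the conductor-like model of toluene.

How often such an estimate holds was counted on some computed cases of the class; for further cases it may hold less often.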